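`O=[C:1]([CH:9]=[N+:3]=[N-:6])[CH2:7]c1ncco1`

Let us start with the bonds that have to be made and broken. C7-C9 forms, while C7-C1 and C9-N3 break. That is one new bond and two lost ones, and you can read all three off the labelled reaction: `O=[C:1]([CH:9]=[N+:3]=[N-:6])[CH2:7]c1ncco1>>[N:6]#[N:3].O=[C:1]=[CH:9][CH2:7]c1ncco1`. Two more bonds change. C1-C9 rises to a double bond, and N3-N6 rises to a triple bond.

What do you have on the left? The reactant is `[N-:6]=[N+:3]=[CH:9][C:1](=O)[CH2:7]c1ncco1`. Read it outward from the carbonyl group. C1 carries the oxygen and has two further neighbours. One is C9, which bears one hydrogen and the diazo group, with the formal plus charge on N3 and the formal minus charge on N6. The other is C7, a methylene carbon, joined to a five-membered ring that holds one oxygen and one nitrogen, an oxazole ring.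

And on the right? You have two molecules. N3 and N6 have gone off as `N#N`, a molecule of dinitrogen. The other molecule is `O=[C:1]=[CH:9][CH2:7]c1ncco1`, a ketene, in which C1 is doubly bonded to both its oxygen and C9. Now notice what has happened to C7: it starts on C1 and finishes on C9, with the ring still attached.

The step drawn here, read from left to right, is a Wolff rearrangement.

Three questions stay open, and we will take them as we walk along the path. How high is the pass between the two ends? Where on the path does the transition state lie? And do the bonds change together, or one after the other?

You need the terms of the numbers in hand. Unless something else is named, an energy here is an electronic energy at B3LYP-D3(BJ)/def2-SVP in the gas phase, and a barrier is counted from the minimum at the reactant end of the path. Bond orders are Wiberg bond orders in the IAO basis and charges are IAO charges.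

Which bonds do you watch? Three of them: the one being made and the two being broken. Here is our opening stop. 3% into the stretch of the path in which the bonds change, the electronic energy at B3LYP-D3(BJ)/def2-SVP in the gas phase stands at 20.4 kcal/mol above the minimum at the reactant end of the path; C7-C9 is 2.53 Å long (bond order 0.01), C7-C1 is 1.56 Å long (0.91), C9-N3 is 1.52 Å long (1.11).

Now move on along the path. Keep your eye on the distance between C7 and C9, the atoms that have to meet, and on the distance between C9 and N3, the atoms that have to part. The next stop is the top of the energy profile. 39% into that stretch the energy stands at 45.8 kcal/mol; C7-C9 is 2.23 Å long (bond order 0.18), C7-C1 is 1.64 Å long (0.74), C9-N3 is 2.16 Å long (0.23).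

From here, at 39% of that stretch the path is not yet at its end: the energy there lies 67.9 kcal/mol above the minimum at the product end of the path. The step as a whole has a reaction energy in electronic energy between the minima at the two ends of the path at B3LYP-D3(BJ)/def2-SVP in the gas phase that comes to -22.1 kcal/mol.

How high is the pass, then? The calculation gives a 45.8 kcal/mol barrier in electronic energy above the minimum at the reactant end of the path at B3LYP-D3(BJ)/def2-SVP in the gas phase. Beside it stands a 35.4 kcal/mol barrier in electronic energy above the minimum at the reactant end of the path at ωB97M-V/def2-TZVP//B3LYP-D3(BJ)/def2-SVP in the gas phase.

Where does the transition state lie on the path? The transition state comes at 39% of the stretch of the path in which the bonds change, and judged by how far the bond changes have come, the transition state is central.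

Now for the remaining question, the one about the bonds. How many stages do you count along the path? The path has a single stage. Within it, set the bond to the diazo nitrogen against the two carbon-carbon bonds around C7. Along the path C9-N3 changes before C7-C9, and along the path C7-C1 lags behind C9-N3. Where does each bond reach the middle of its change? C9-N3 reaches half of its change at 19% of the stretch of the path in which the bonds change. For the two bonds at C7, look at the saddle point and at their midpoints. At the transition state, C7-C1 and C7-C9 are about equally far along. C7-C9 reaches half of its change at 64% of the stretch of the path in which the bonds change, and C7-C1 reaches half of its change at 59% of that stretch. For steps of this kind the more reliable ωB97M-V/def2-TZVP puts the reaction energy about 10 kcal/mol lower than B3LYP-D3(BJ)/def2-SVP does, which would make it about -32 kcal/mol for this step.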